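We put `c12ccccc2cccc1O[CH2:3][c:10]1[c:6](-[c:2]2[c:4]3[cH:1]cccc3n(C)[cH:8]2)[c:9]2n(c(c1)=O)[C@@H]([C@@H](OC)[S:7]2)C(=O)O`, case A, on the board and start at the methoxy group on the sulfur ring, pass through S7 to C9 of the pyridone, and step to C6, whose bond C6-C2 reaches out to the methylindole. Beside it we draw `c1c(C#N)c2cccc[c:14]2[c:18]([cH:11]1)-[n:13]1[c:12]2ccncc2n[c:16]1[S:17]C(C)(C)C(O)=O`, case B, enter at the acid end of the chain, pass through S17 to C16 of the imidazole ring, and step to N13, whose bond N13-C18 reaches out to the cyanonaphthalene. In each the step is a biaryl-type turn through the plane. At both axes a sulfur hangs on a neighbouring ring atom, S7 on C9 and S17 on C16. The differences are plain on the board: C6-C2 joins carbon to carbon, whereas N13-C18 starts from a ring nitrogen, and S7 is tied into a ring, whereas S17 leads to an open chain. The source of both energies and geometries is OrbMol v2 (a neural network potential). We now work through the first drawing, atom by atom around the axis. Of the four atoms beside the axis of case A, C4 belongs to a fused ring, C8 bears a hydrogen, C9 belongs to a fused ring and C10 bears a methylene carbon. In the flat form of case A C9 lines up with C8, and C10 with C4. The angle between the two ring planes of case A moves from about 65° through 13° at the saddle point to about 85°. We watch the sulfur side first, then the methylene side, as the rings come through the plane. Where C9 of case A passes C8, the nearest approach is S7···H8 at 2.40 Å. Where C10 of case A passes C4, H3···H1 closes to 1.87 Å at the transition state. At the saddle point C6-C2 of case A comes to 1.50 Å; it is 1.47 Å before the turn and 1.48 Å after the turn. The potential imitates ωB97M-V with def2-TZVPD. We turn now to the energies. The scale is gas-phase electronic energy, from the starting minimum. We read a barrier of 21.6 kcal/mol for case A. A single starting conformer stands behind each barrier. The end of case A lies at 0.1 kcal/mol against the start, which counts as level. We move across to the second drawing and go around its axis in the same way. Of the four atoms beside the axis of case B, C16 bears a sulfur substituent, C12 belongs to a fused ring, C14 belongs to a fused ring and C11 bears a hydrogen. In the flat form of case B C16 lines up with C11, and C12 with C14. Before the turn the angle between the two ring planes of case B is about 70°, at the saddle point 18°, after the turn about 75°. Where C16 of case B passes C11, S17···H11 closes to 2.30 Å at the saddle point. We find a saddle point 29.9 kcal/mol above the start for case B. End minus start of case B is 0.1 kcal/mol, too little to call one the lower. Each molecule has one computed transition state here, and others may exist. We set the two saddle points side by side. The barrier of case B is 8.3 kcal/mol higher than that of case A. We look back at the whole of each drawing. The molecules differ in more than the groups beside the axis.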